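What bonds change in this step, and what should I allow for when I carry its barrier over to a next step of the same kind?

Let us start with what sits on the reacting atoms, in the reaction as drawn: `[H]/N=[C:8](\[N:3]=[C:1]=O)[CH:5]=C>>C=[CH:5][C:1](=O)[N:3]=[C:8]=N`. Steps of two public data sets, computed anew, with the same pattern of forming, breaking and order-changing bonds between the same elements make up its class.

Take the reactant atom by atom. C8 carries three groups: an imine group, through a double bond to a nitrogen bearing one hydrogen; a vinyl group, attached through C5; and N3. N3 bears no hydrogen and links C8 to C1. C1 is the central carbon of an isocyanate group, with one double bond to N3 and another to oxygen. C5 bears one hydrogen and a double bond to a terminal methylene carbon. Along the chain, C8 and N3 separate C5 from C1.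

Now read the two sides against each other. One bond forms and one breaks. C5-C1 is the new bond and C8-C5 is lost, and the vinyl group, attached to C8 in the reactant, ends up on C1. Two further bonds change their order in the same step. C8-N3 rises to a double bond, and N3-C1 drops to a single bond. C1, N3, C8 and C5 are the reacting atoms, and at the saddle point they form a ring of four atoms. The methylene end of the vinyl group and the hydrogen on the imine nitrogen stay as drawn.

What is new in the product is a carbonyl group at C1, which now bears the vinyl group and N3, and a carbodiimide unit at C8, which has double bonds to N3 and to the nitrogen carrying the hydrogen.

The geometries come from B3LYP-D3(BJ)/def2-SVP; the barriers, electronic energies in the gas phase, count from the minimum at the reactant end of the path. +0.2 kcal/mol: by so much this step's barrier moves from B3LYP/def2-SVP, 69.5 kcal/mol, to B3LYP-D3(BJ)/def2-SVP, 69.7 kcal/mol. Its class, 135 steps computed alike, has a median of -0.6 kcal/mol for that change, with eight of ten from -1.4 kcal/mol to +0.3 kcal/mol: this step lies inside that span. The barrier at B3LYP/def2-SVP with the class's median added came within 0.9 kcal/mol of the barrier at B3LYP-D3(BJ)/def2-SVP in eight of ten or more of these steps: allow for as much on a next step of the class. On this step itself 69.5 kcal/mol with the median added gives 68.9 kcal/mol, 0.8 kcal/mol from the 69.7 kcal/mol at B3LYP-D3(BJ)/def2-SVP: within that allowance; taken as it is, the barrier at B3LYP/def2-SVP misses that at B3LYP-D3(BJ)/def2-SVP by 0.2 kcal/mol; this step is itself among the 135 steps counted.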